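`COC(=O)[C:6](C(=O)OC)=[S+:9][O-:3].CC(=O)[C:8]#[CH:5]`

Two ester groups sit on C6, the carbon doubly bonded to S9, and S9 carries O3, with a formal positive charge on the sulfur and a formal negative charge on the oxygen. The partner is a terminal alkyne: C8 carries the acetyl group and C5 carries a hydrogen. The reaction as drawn is `COC(=O)[C:6](C(=O)OC)=[S+:9][O-:3].CC(=O)[C:8]#[CH:5]>>COC(=O)[C:6]1(C(=O)OC)[S:9][O:3][CH:5]=[C:8]1C(C)=O`. The step drawn here, read from left to right, is a 1,3-dipolar cycloaddition of a sulfine (a thiocarbonyl oxide) to an alkyne. Two bonds form, C6-C8 and O3-C5, and the product holds a five-membered ring of C6, S9, O3, C5 and C8. C6-S9 drops to a single bond, and the triple bond C8-C5 ends up as a double bond in the ring.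

Anyone planning around this step has three questions. How high is the barrier? Which kind of energy does that figure belong to? Where does the count start?

Unless the sentence names something else, read every energy as electronic energy at ωB97M-V/def2-TZVP on geometries from B3LYP-D3(BJ)/def2-SVP in the gas phase and every barrier as measured from the separated molecules. Taken that way, the step has a barrier that comes to 17.5 kcal/mol in electronic energy above the separated molecules at ωB97M-V/def2-TZVP//B3LYP-D3(BJ)/def2-SVP in the gas phase. What happens to the figure once the vibrations enter? With zero-point energy, the step has a barrier that comes to 18.4 kcal/mol in electronic energy with zero-point energy above the separated molecules at ωB97M-V/def2-TZVP//B3LYP-D3(BJ)/def2-SVP in the gas phase. Going on to enthalpy, the calculation finds a barrier that comes to 17.8 kcal/mol in enthalpy above the separated molecules at ωB97M-V/def2-TZVP//B3LYP-D3(BJ)/def2-SVP in the gas phase. Free energy comes next, and the harmonic treatment gives a barrier that comes to 32.3 kcal/mol in free energy (harmonic, 1 atm) above the separated molecules at ωB97M-V/def2-TZVP//B3LYP-D3(BJ)/def2-SVP in the gas phase. With the low modes treated after Grimme, the step has a barrier that comes to 32.8 kcal/mol in free energy (low modes after Grimme, 1 atm) above the separated molecules at ωB97M-V/def2-TZVP//B3LYP-D3(BJ)/def2-SVP in the gas phase.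

The standard state of a free energy for a dissolved molecule is the reference concentration at which that molecule's free energy is counted. At that concentration the harmonic treatment gives a barrier that comes to 30.4 kcal/mol in free energy (harmonic, 1 M) above the separated molecules at ωB97M-V/def2-TZVP//B3LYP-D3(BJ)/def2-SVP in the gas phase. The low-mode treatment at that concentration gives a barrier that comes to 30.9 kcal/mol in free energy (low modes after Grimme, 1 M) above the separated molecules at ωB97M-V/def2-TZVP//B3LYP-D3(BJ)/def2-SVP in the gas phase.

All of these count from the separated molecules. What if the count starts from the complex that the two partners form, the minimum at the reactant end of the path? Counted that way, the step has a barrier that comes to 26.4 kcal/mol in electronic energy above the complex of the two partners at ωB97M-V/def2-TZVP//B3LYP-D3(BJ)/def2-SVP in the gas phase. In harmonic free energy at the concentration standard state, that zero carries a barrier that comes to 28.1 kcal/mol in free energy (harmonic, 1 M) above the complex of the two partners at ωB97M-V/def2-TZVP//B3LYP-D3(BJ)/def2-SVP in the gas phase. How far apart do the two zeros lie? Counted from the complex of the two partners the barrier in electronic energy at B3LYP-D3(BJ)/def2-SVP in the gas phase is 13.2 kcal/mol higher than counted from the separated molecules. One caution: in a basis of this size each partner borrows the other's basis functions once the two are close, which lowers the complex and the transition state by a few kcal/mol against the separated molecules (basis-set superposition).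

That leaves the question of where the step leads. The step has a reaction energy of -59.1 kcal/mol in electronic energy between the minima at the two ends of the path at B3LYP-D3(BJ)/def2-SVP in the gas phase. It also has a reaction energy of -51.3 kcal/mol in electronic energy between the minima at the two ends of the path at ωB97M-V/def2-TZVP//B3LYP-D3(BJ)/def2-SVP in the gas phase.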